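`CS(=O)(=O)[N:5]=[N+:4]=[N-:7].O=C1OC(=O)[CH:9]=[CH:8]1`

Look at the ring of five reacting atoms at the saddle point: N5, N4 and N7 come from one molecule, C8 and C9 from the other. Where do those atoms stand before the step begins? Here is the reaction as drawn: `CS(=O)(=O)[N:5]=[N+:4]=[N-:7].O=C1OC(=O)[CH:9]=[CH:8]1>>CS(=O)(=O)[N:5]1[N:4]=[N:7][C@@H:9]2C(=O)OC(=O)[C@H:8]12`. As drawn, from left to right, this step is a 1,3-dipolar cycloaddition of an azide to an alkene.

Now read the drawing with me. N5 carries the sulfonyl group, N4 is the middle nitrogen with the formal plus charge, and N7 is the end nitrogen with the formal minus charge. C8 and C9 are the two doubly bonded carbons of the anhydride ring, and each is joined to a carbonyl carbon. What has to change? Two bonds form, N5-C8 and N7-C9. In the same step, C8-C9 drops to a single bond, and N5-N4 drops to a single bond.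

The saddle point and the minima on both sides were optimised at B3LYP-D3(BJ)/def2-SVP, and every other level you meet here is a single point on those structures. You have two open questions. How high is the barrier? And how far does that number differ from level to level? For what comes next, the level is B3LYP-D3(BJ)/def2-SVP in the gas phase, the energies are given in electronic energy and a barrier is counted from the separated molecules, unless something else is named.

Begin with the shifts. What does the dispersion term do? At B3LYP-D3(BJ)/def2-SVP, in electronic energy, the D3(BJ) dispersion term lowers the barrier, counted from the separated molecules, by 8.1 kcal/mol. Now keep the functional and change the basis set. In electronic energy in the gas phase, the change from B3LYP-D3(BJ)/def2-SVP to B3LYP-D3(BJ)/def2-TZVP//B3LYP-D3(BJ)/def2-SVP raises the barrier, counted from the separated molecules, by 6.4 kcal/mol. Next, take another functional with one basis set. In electronic energy in the gas phase, the change from B3LYP-D3(BJ)/def2-SVP to M06-2X/6-31G(d)//B3LYP-D3(BJ)/def2-SVP raises the barrier, counted from the separated molecules, by 4.6 kcal/mol. Then take that functional with a second basis set. In electronic energy in the gas phase, the change from B3LYP-D3(BJ)/def2-SVP to M06-2X/6-311+G(d,p)//B3LYP-D3(BJ)/def2-SVP raises the barrier, counted from the separated molecules, by 5.8 kcal/mol. One functional remains. In electronic energy in the gas phase, the change from B3LYP-D3(BJ)/def2-SVP to ωB97X-D/def2-TZVP//B3LYP-D3(BJ)/def2-SVP raises the barrier, counted from the separated molecules, by 10.9 kcal/mol.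

And the barriers themselves? Take them in the same order. The calculation starts from a barrier of 10.9 kcal/mol above the separated molecules, in electronic energy at B3LYP-D3(BJ)/def2-SVP in the gas phase. Next stands a barrier of 19.0 kcal/mol above the separated molecules, in electronic energy at B3LYP/def2-SVP//B3LYP-D3(BJ)/def2-SVP in the gas phase. The change of basis set brings a barrier of 17.3 kcal/mol above the separated molecules, in electronic energy at B3LYP-D3(BJ)/def2-TZVP//B3LYP-D3(BJ)/def2-SVP in the gas phase. The second functional opens with a barrier of 15.5 kcal/mol above the separated molecules, in electronic energy at M06-2X/6-31G(d)//B3LYP-D3(BJ)/def2-SVP in the gas phase. Its other basis set brings a barrier of 16.7 kcal/mol above the separated molecules, in electronic energy at M06-2X/6-311+G(d,p)//B3LYP-D3(BJ)/def2-SVP in the gas phase. The series closes with a barrier of 21.8 kcal/mol above the separated molecules, in electronic energy at ωB97X-D/def2-TZVP//B3LYP-D3(BJ)/def2-SVP in the gas phase.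

What about the two ends of the step? Go through the same six levels once more, in the same order. The optimised structures yield a reaction energy that comes to -20.4 kcal/mol between the separate, relaxed molecules of the two sides, in electronic energy at B3LYP-D3(BJ)/def2-SVP in the gas phase. Next you find a reaction energy that comes to -12.4 kcal/mol between the separate, relaxed molecules of the two sides, in electronic energy at B3LYP/def2-SVP//B3LYP-D3(BJ)/def2-SVP in the gas phase. The change of basis set brings a reaction energy that comes to -12.0 kcal/mol between the separate, relaxed molecules of the two sides, in electronic energy at B3LYP-D3(BJ)/def2-TZVP//B3LYP-D3(BJ)/def2-SVP in the gas phase. The second functional opens with a reaction energy that comes to -25.1 kcal/mol between the separate, relaxed molecules of the two sides, in electronic energy at M06-2X/6-31G(d)//B3LYP-D3(BJ)/def2-SVP in the gas phase. Its other basis set brings a reaction energy that comes to -22.1 kcal/mol between the separate, relaxed molecules of the two sides, in electronic energy at M06-2X/6-311+G(d,p)//B3LYP-D3(BJ)/def2-SVP in the gas phase. The series closes with a reaction energy that comes to -18.1 kcal/mol between the separate, relaxed molecules of the two sides, in electronic energy at ωB97X-D/def2-TZVP//B3LYP-D3(BJ)/def2-SVP in the gas phase.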